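Let us start with what is drawn on the board. The diene `[CH2:9]=[CH:2][C:6](=[CH2:1])Cl` carries a chlorine on its inner carbon C6, and its two methylene ends are C1 and C9. The alkene partner `O=C/[CH:7]=[CH:3]/Cl` has the aldehyde group on C7 and a chlorine on C3. C9-C7 forms and C1-C3 forms, and the product `O=C[C@H:7]1[CH2:9][CH:2]=[C:6](Cl)[CH2:1][C@@H:3]1Cl` is a six-membered ring. Inside the diene, C2-C6 rises to a double bond, while C9-C2 drops to a single bond and C6-C1 drops to a single bond. C7-C3 drops to a single bond as well. We are on the exo path, with the aldehyde partner s-cis.

Before any number, a forecast made from the structures alone. The forecaster reasoned that the aldehyde should pull electron density out of the alkene and that the diene's chlorine should polarise it toward C1. It thought that the exo orientation and the s-cis aldehyde would cost something. The chlorine on C3 was expected to push the barrier up further, since its lone pairs should give back some density to the alkene. For the reaction energy, the forecaster argued that trading two pi bonds for two sigma bonds should release a lot of energy, and that the conjugation lost on both partners would temper this.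

Now we need a convention: energies are given in electronic energy at ωB97M-V/def2-TZVP//B3LYP-D3(BJ)/def2-SVP in the gas phase, unless something else is named, and a barrier is counted from the separated molecules. For the climb to the saddle point we find a barrier of 18.6 kcal/mol in electronic energy above the separated molecules at ωB97M-V/def2-TZVP//B3LYP-D3(BJ)/def2-SVP in the gas phase. The blind forecast of 19.0 kcal/mol for the barrier in electronic energy above the separated molecules at ωB97M-V/def2-TZVP//B3LYP-D3(BJ)/def2-SVP in the gas phase was 0.4 kcal/mol too high, which counts as a hit. On the far side of the hill, the blind forecast of -36.0 kcal/mol for the reaction energy in electronic energy between the separate, relaxed molecules of the two sides at ωB97M-V/def2-TZVP//B3LYP-D3(BJ)/def2-SVP in the gas phase was 12.3 kcal/mol too high.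

Next we walk through the kinds of energy. With the vibrations' ground level included, going from electronic energy to electronic energy with zero-point energy at B3LYP-D3(BJ)/def2-SVP in the gas phase raises the barrier, counted from the separated molecules, by 1.7 kcal/mol. One step on, the calculation gives a barrier of 19.5 kcal/mol in enthalpy above the separated molecules at ωB97M-V/def2-TZVP//B3LYP-D3(BJ)/def2-SVP in the gas phase. The free energy of activation is the free energy of the saddle point minus that of the starting molecules, thermal and entropic terms included. Here that means a barrier of 33.4 kcal/mol in free energy (harmonic, 1 atm) above the separated molecules at ωB97M-V/def2-TZVP//B3LYP-D3(BJ)/def2-SVP in the gas phase. Treating the low modes differently and changing the standard state, we arrive at a barrier of 32.0 kcal/mol in free energy (low modes after Grimme, 1 M) above the separated molecules at ωB97M-V/def2-TZVP//B3LYP-D3(BJ)/def2-SVP in the gas phase.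

Then the level of theory: with the saddle point and the minima on both sides kept as optimised at B3LYP-D3(BJ)/def2-SVP, the barrier in electronic energy above the separated molecules in the gas phase comes to 11.2 kcal/mol at B3LYP-D3(BJ)/def2-SVP, 13.9 kcal/mol at M06-2X/6-31G(d), 17.8 kcal/mol at M06-2X/def2-TZVP, 15.9 kcal/mol at ωB97X-D/def2-SVP and 18.6 kcal/mol at ωB97M-V/def2-TZVP. Finally the medium, where going from the gas phase to the SMD (solvation model based on density) continuum model of acetonitrile at B3LYP-D3(BJ)/def2-SVP, in electronic energy, moves the barrier, counted from the separated molecules, by 0.5 kcal/mol, which counts as about the same, and for the other solvent, going from the gas phase to the SMD (solvation model based on density) continuum model of toluene at B3LYP-D3(BJ)/def2-SVP, in electronic energy, moves the barrier, counted from the separated molecules, by 0.3 kcal/mol, which counts as about the same.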